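I start with the drawing: `CC[C@@H:4]1[CH:2]=[N:5][CH2:1]1>>CC/[CH:4]=[CH:2]/[N:5]=[CH2:1]`. The ring on the left has four atoms. An ethyl group sits on C4. C2 and C1 carry only hydrogens. N5 has no group of its own, and its double bond goes to C2. On the right I see an open chain, with the ethyl group still on C4.

So I read off the changes. C4-C1 breaks. C4-C2 rises to a double bond. N5-C1 rises to a double bond. C2-N5 drops to a single bond.

As drawn, from left to right, this step is a four-electron ring opening of a 1-azetine.

What should it cost? The forecaster reasoned that opening the ring would release stored energy as in the all-carbon ring, and that a conjugated pi system would be gained. It reasoned that the nitrogen lone pair would interact with the breaking bond. The ethyl group on C4 was thought to weaken that bond slightly. From the structures one would expect a barrier below that of the all-carbon parent and a clearly exothermic step.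

Now I need real numbers. Unless something else is named, an energy here is an electronic energy at ωB97M-V/def2-TZVP on geometries from B3LYP-D3(BJ)/def2-SVP in the gas phase, and a barrier is counted from the reactant at its lowest located minimum.

I go to the saddle point. The calculation places it at a 35.8 kcal/mol barrier in electronic energy above the reactant at its lowest located minimum at ωB97M-V/def2-TZVP//B3LYP-D3(BJ)/def2-SVP in the gas phase. The blind forecast of 28.0 kcal/mol for the barrier in electronic energy above the reactant at its lowest located minimum at ωB97M-V/def2-TZVP//B3LYP-D3(BJ)/def2-SVP in the gas phase lies 7.8 kcal/mol under the calculated value.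

Where does the count begin? The path has a minimum of its own at the reactant end, a starting point in its own right. That end of the path carries a 35.6 kcal/mol barrier in electronic energy above the minimum at the reactant end of the path at ωB97M-V/def2-TZVP//B3LYP-D3(BJ)/def2-SVP in the gas phase.

Next I keep the geometries and change the method. With the saddle point and the minima on both sides kept as optimised at B3LYP-D3(BJ)/def2-SVP, the barrier in electronic energy above the reactant at its lowest located minimum in the gas phase comes to 32.9 kcal/mol at B3LYP-D3(BJ)/def2-SVP, 37.1 kcal/mol at M06-2X/6-31G(d), 34.5 kcal/mol at PBE0-D3(BJ)/def2-TZVP, 36.9 kcal/mol at ωB97X-D/6-311+G(d,p) and 35.8 kcal/mol at ωB97M-V/def2-TZVP.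

I take the shifts one at a time. In electronic energy in the gas phase, the change from B3LYP-D3(BJ)/def2-SVP to M06-2X/6-31G(d)//B3LYP-D3(BJ)/def2-SVP raises the barrier, counted from the reactant at its lowest located minimum, by 4.2 kcal/mol. Next, in electronic energy in the gas phase, the change from B3LYP-D3(BJ)/def2-SVP to ωB97X-D/6-311+G(d,p)//B3LYP-D3(BJ)/def2-SVP raises the barrier, counted from the reactant at its lowest located minimum, by 4.0 kcal/mol. And for the third method, in electronic energy in the gas phase, the change from B3LYP-D3(BJ)/def2-SVP to PBE0-D3(BJ)/def2-TZVP//B3LYP-D3(BJ)/def2-SVP raises the barrier, counted from the reactant at its lowest located minimum, by 1.6 kcal/mol.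

Where does the step lead? The path closes with a reaction energy in electronic energy between the minima at the two ends of the path at ωB97M-V/def2-TZVP//B3LYP-D3(BJ)/def2-SVP in the gas phase that comes to -2.9 kcal/mol. The same two minima also carry a reaction energy in electronic energy between the minima at the two ends of the path at B3LYP-D3(BJ)/def2-SVP in the gas phase that comes to -7.2 kcal/mol. One more count of the step brings a reaction energy in electronic energy between the separate, relaxed molecules of the two sides at ωB97M-V/def2-TZVP//B3LYP-D3(BJ)/def2-SVP in the gas phase that comes to -4.6 kcal/mol. The blind forecast of -16.0 kcal/mol for the reaction energy in electronic energy between the separate, relaxed molecules of the two sides at ωB97M-V/def2-TZVP//B3LYP-D3(BJ)/def2-SVP in the gas phase lies 11.4 kcal/mol under the calculated value.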